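A: Begin with the drawn structures. The amino member is `N[c:1]1[n:8][c:6](N)[c:3](N)[nH]1` and the methyl member is `C[c:3]1[nH][c:1](N)[n:8][c:6]1N`. In each, C1 lies between the two ring nitrogens and carries an amino group, and C6 carries another.
B: And the group that varies?
A: It stands on C3, an atom of the new bond itself. C1-C3 forms across the five-membered ring, and with the ring nitrogen that bears hydrogen it closes a ring of three atoms. The labelled reaction of the amino member is `N[c:6]1[n:8][c:1](N)[nH][c:3]1N>>N[C:6]1=[N:8][C:1]2(N)N[C:3]12N`.
B: What would one say from the structures alone?
A: The forecaster reasoned that a methyl group would give C3 nothing special on the way up. It thought that a third amino group would add no further steadying to the flat reactant. The forecaster pictured C3 as a saturated carbon bearing two nitrogens, and it expected lone-pair delocalization there to steady the transition state. The forecaster judged that this help should be weakened by the amino group's lost conjugation with the ring.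
B: Then the energies need a convention.
A: Here it is: unless something else is named, an energy here is an electronic energy at ωB97M-V/def2-TZVP on geometries from B3LYP-D3(BJ)/def2-SVP in the gas phase, and a barrier is counted from the minimum at the reactant end of the path.
B: How high are the two climbs?
A: On the barriers: the blind forecast that the amino member would have the lower barrier does not hold: the barrier in electronic energy above the minimum at the reactant end of the path at ωB97M-V/def2-TZVP//B3LYP-D3(BJ)/def2-SVP in the gas phase for the methyl member, 77.5 kcal/mol, and that for the amino member, 76.8 kcal/mol, are about the same.
B: And the gap between them?
A: The calculation gives it directly: the barrier in electronic energy above the minimum at the reactant end of the path at ωB97M-V/def2-TZVP//B3LYP-D3(BJ)/def2-SVP in the gas phase of the amino member and that of the methyl member lie 0.7 kcal/mol apart, which counts as about the same.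
B: Now the transition states. The changed group stands on C3. The bond to ask about is C1-C3. What does bond order mean here?
A: For that, bond orders are Wiberg bond orders in the IAO basis, at B3LYP-D3(BJ)/def2-SVP.
B: How far has the bond come?
A: According to the calculation, the share of its change in bond order that C1-C3 has made at the transition state of the methyl member, 50%, and that at the transition state of the amino member, 55%, are about the same.
B: Where on the path does the saddle point lie?
A: By the calculation, the transition state is central in both members.
B: Where does the step end?
A: At the product end the calculation finds that the reaction energy in electronic energy between the minima at the two ends of the path at ωB97M-V/def2-TZVP//B3LYP-D3(BJ)/def2-SVP in the gas phase for the methyl member, 66.7 kcal/mol, and that for the amino member, 66.4 kcal/mol, are about the same.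
B: And the climb on the geometry's own method?
A: For one member the calculation gives an 80.9 kcal/mol barrier in electronic energy above the minimum at the reactant end of the path at B3LYP-D3(BJ)/def2-SVP in the gas phase for the amino member.
B: The other?
A: There the calculation gives an 81.5 kcal/mol barrier in electronic energy above the minimum at the reactant end of the path at B3LYP-D3(BJ)/def2-SVP in the gas phase for the methyl member.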